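`CC[B:3](CC)[CH2:7]/[CH:6]=[CH:8]/Cl>>CC[B:3](CC)[C@H:8](Cl)[CH:6]=[CH2:7]`

`CC[B:3](CC)[CH2:7]/[CH:6]=[CH:8]/F>>CC[B:3](CC)[C@@H:8](F)[CH:6]=[CH2:7]`

Taken from left to right as drawn, the one reaction is a 1,3-borotropic shift of an allylboron compound and so is the other.

The chloro member and the fluoro member share one frame: a boron atom, B3, bearing two ethyl groups, and a chain of three carbons, C7, C6 and C8. On the left-hand side of each reaction stands an allylboron compound with its boron on the methylene end of the chain; on the right-hand side stands an isomer whose chain ends in a terminal methylene, C7. The right-hand side has the new bond B3-C8, and B3-C7 is lost. C7-C6 rises to a double bond, and C6-C8 drops to a single bond. The one group changed is the halogen: chlorine in the chloro member, fluorine in the fluoro member. It stands on C8 on each side, directly on an atom whose bonds change.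

Either member's reaction energy is a difference between the reactant and the product, each at its lowest located minimum: right-hand side less left-hand side; the same structures, optimised at B3LYP-D3(BJ)/def2-SVP, are used for both kinds of energy, and the harmonic frequencies come from that level; a difference of 1.0 kcal/mol or less is too close to call; above that, the lower reaction energy is the more negative or less positive one; what is compared throughout is the reaction energy at B3LYP-D3(BJ)/def2-SVP in the gas phase; a molecule's zero-point-corrected energy takes in, beside the electronic energy, the energy that its harmonic vibrations keep at absolute zero.

For the reaction energy in electronic energy the calculation returns -1.8 kcal/mol for the chloro member and 1.2 kcal/mol for the fluoro member, so that the chloro member lies 3.0 kcal/mol lower.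

In the zero-point-corrected energy the chloro member shows a reaction energy of -1.0 kcal/mol, the fluoro member one of 1.6 kcal/mol: the chloro member is lower in reaction energy by 2.6 kcal/mol.

The fluoro member's reaction energy less the chloro member's equals the energy of an exchange on paper, in which the fluoro member's reaction runs forwards and the chloro member's backwards.

The chloro member's reaction energy shifts by +0.8 kcal/mol between electronic energy and the zero-point-corrected energy; the fluoro member's shifts by +0.4 kcal/mol: the difference goes from +3.0 kcal/mol to +2.6 kcal/mol, a change of 0.4 kcal/mol.

From 89 reactions of this class 88 pairs were formed and counted: one reaction energy shifts by 0.2 kcal/mol and a pair's difference by 0.4 kcal/mol (median sizes); in eight pairs out of ten the difference changes by 0.6 kcal/mol at most; a lower member can be named in electronic energy in 69 pairs: in the zero-point-corrected energy the same member is lower in 69, the other in none, and the call is too close in none; that count includes this pair.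

If a further pair from the class is to be judged, carry the difference in electronic energy over unchanged; eight times out of ten the difference in the zero-point-corrected energy lies within 0.6 kcal/mol of that; in 69 of the 69 ranked pairs the lower member stays the same; single reaction energies are shifted no more than differences in this class: 0.2 kcal/mol against 0.4 kcal/mol in the median; agreement between the two settings is counted; the accuracy of the harmonic treatment is a separate matter.

The rule, applied to this pair, misses by 0.4 kcal/mol, within the 0.6 kcal/mol allowed; the chloro member stays the lower member, in electronic energy and in the zero-point-corrected energy.

How often such an estimate holds was counted on some computed cases of the class; for further cases it may hold less often.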